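What happens to the bonds in the step `CC(C)/[CH:3]=[S+:9]/[O-:2].O=C[CH:4]=[CH2:1]>>CC(C)[C@H:3]1[S:9][O:2][CH2:1][C@H:4]1C=O`, and how far does its barrier differ between two kinds of calculation? In `CC(C)/[CH:3]=[S+:9]/[O-:2]` the isopropyl group and one hydrogen sit on C3, and C3 is joined to S9 by a double bond. S9 carries a positive formal charge and also bears O2, which carries a negative formal charge. In `[CH2:1]=[CH:4]C=O` a formyl group and one hydrogen sit on C4, and C4 is joined by a double bond to C1, a methylene end that bears two hydrogens. The formyl carbon is bonded directly to C4, and the branching carbon of the isopropyl group is bonded directly to C3. The step drawn here, read from left to right, is a 1,3-dipolar cycloaddition of a sulfine (a thiocarbonyl oxide) to an alkene. The ends of the sulfine unit are C3 and O2, with S9 between them, and the alkene offers C4 and C1. Two bonds form: C3-C4 joins the two substituted carbons, and O2-C1 joins the oxygen to the methylene end. C3-S9 drops to a single bond. C4-C1 drops to a single bond. No bond inside the isopropyl group or the formyl group changes. The transition state is endo, with the formyl group s-trans to the reacting C4-C1 double bond, and at this saddle point the reacting atoms form a ring of five atoms. The product `CC(C)[C@H:3]1[S:9][O:2][CH2:1][C@H:4]1C=O` holds a new ring of five atoms, with sulfur and oxygen adjacent in it and no formal charge on any atom. C3 now bears the isopropyl group and C4 the formyl group, each beside one hydrogen, and both carbons are stereocentres as drawn. Geometries from B3LYP-D3(BJ)/def2-SVP; on them electronic energies in the gas phase, barriers from the separated molecules. At B3LYP-D3(BJ)/def2-SVP this step's barrier is 3.4 kcal/mol, at ωB97M-V/def2-TZVP 15.6 kcal/mol: a move by +12.2 kcal/mol. Eight of ten of the 423 steps of its class computed alike show a move between +10.7 kcal/mol and +12.6 kcal/mol, with a median of +11.7 kcal/mol: this step lies inside that span. In eight of ten or more of these steps the class's median, added to the barrier at B3LYP-D3(BJ)/def2-SVP, gave the barrier at ωB97M-V/def2-TZVP to within 1.0 kcal/mol: on a next step of the class computed alike allow for that much. On this step itself 3.4 kcal/mol with the median added gives 15.1 kcal/mol, 0.5 kcal/mol from the 15.6 kcal/mol at ωB97M-V/def2-TZVP: within that allowance.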